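Methoxy member: `O=c1o[cH:1][c:4](-c2ccccc2)[cH:5][cH:6]1.CO[C:7]#[CH:2]>>CO[C:7]1=[CH:2][C@@H:6]2C(=O)O[C@H:1]1[C:4](c1ccccc1)=[CH:5]2`. Hydrogen member: `O=c1o[cH:1][c:4](-c2ccccc2)[cH:5][cH:6]1.[CH:2]#[CH:7]>>O=C1O[C@H:1]2[C:4](c3ccccc3)=[CH:5][C@@H:6]1[CH:2]=[CH:7]2`. As drawn, from left to right, either reaction is a Diels-Alder reaction of a 2-pyrone with an alkyne.

One swap separates the two: the methoxy member's alkyne has a methoxy group on C7, and in the hydrogen member that position holds a hydrogen atom. C2, the other alkyne carbon, carries a hydrogen in both. The pyrone is identical in the two reactions: a six-membered ring of one oxygen and five carbons. Going round it from the ring oxygen: C1, C4, C5, C6, then the carbonyl carbon, which closes back onto the ring oxygen. A phenyl group sits on C4. The diene part of the ring runs from C1 to C6, with those two atoms as its ends.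

Two bonds form in each reaction, C6-C2 and C1-C7, and no bond breaks in the drawing. C2-C7 drops to a double bond, C4-C1 and C6-C5 each drop to a single bond, and C5-C4 rises to a double bond. C7 is one of the atoms that gains a bond, so the methoxy group, attached through its oxygen, sits directly on a reacting atom.

Each product is a bicycle with C1 and C6 as bridgeheads, joined by three bridges of two atoms each: C7 and C2, then C4 and C5, then the ring oxygen and the carbonyl carbon.

The two barriers have one kind of zero: the separated molecules; two barriers that lie 1.0 kcal/mol or less apart count as too close to call; both kinds of energy are asked on one set of geometries, optimised at B3LYP-D3(BJ)/def2-SVP, with the harmonic frequencies from there; the barriers are told at B3LYP-D3(BJ)/def2-SVP, in the gas phase, all of them; to get the zero-point-corrected energy, the harmonic vibrations' zero-point energy is added to the electronic energy. For the methoxy member the barrier in electronic energy is 15.9 kcal/mol, for the hydrogen member it is 17.6 kcal/mol; the methoxy member's is the lower by 1.7 kcal/mol. The methoxy member comes to a barrier of 16.7 kcal/mol in the zero-point-corrected energy, the hydrogen member to one of 18.7 kcal/mol; between the two lies a gap of 2.0 kcal/mol, the methoxy member being the lower. With the change of the kind of energy the methoxy member's barrier moves by +0.8 kcal/mol and the hydrogen member's by +1.1 kcal/mol; the hydrogen member's barrier less the methoxy member's makes a gap of +1.7 kcal/mol before the change and of +2.0 kcal/mol after, a move of 0.3 kcal/mol. Across 533 counted pairs of 315 reactions in this class, the sizes of the moves have these medians: 0.7 kcal/mol for a barrier, 0.2 kcal/mol for a gap; for eight of ten gaps the move is 0.3 kcal/mol or less; where the gap is called in electronic energy, in 344 pairs, the order holds in the zero-point-corrected energy in 336, turns in none and is too close to call in 8; this pair is one of those counted. Where a further pair of the class comes in, the gap in electronic energy carries over to the zero-point-corrected energy as it is, within 0.3 kcal/mol in eight cases of ten; a single barrier is another matter: its median move, 0.7 kcal/mol, is at least twice the gap's, 0.2 kcal/mol; the 0.3 kcal/mol comes from the spread of the gaps' moves and holds nothing of the error of the harmonic treatment. This pair's own move of the gap, 0.3 kcal/mol, lies within the 0.3 kcal/mol of eight in ten; the pair's order holds: the methoxy member has the lower barrier in electronic energy and in the zero-point-corrected energy.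

How often such an estimate holds was counted on some computed cases of the class; for further cases it may hold less often.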